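A cyano group on each alkyne carbon and a propyl chain on one inner carbon of the diene are the substituents to note in `CCC[C:5]([CH:4]=[CH2:8])=[CH2:9].N#C[C:7]#[C:3]C#N>>CCC[C:5]1=[CH:4][CH2:8][C:7](C#N)=[C:3](C#N)[CH2:9]1`. The step drawn here, read from left to right, is a Diels-Alder reaction with an alkyne as the dienophile.

The diene is `CCC[C:5]([CH:4]=[CH2:8])=[CH2:9]`: four carbons in a row, C8, C4, C5 and C9, with double bonds at C4-C8 and C5-C9 and a single bond C4-C5 between them. The two ends, C8 and C9, are plain methylene groups, each with two hydrogens and no substituent. C4 carries one hydrogen. C5 carries the propyl chain, an unbranched group of three carbons, and has no hydrogen. The two ends of the diene differ in what stands next to them: C9 is bonded to the substituted carbon, C8 to the carbon with the hydrogen.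

The partner is `N#C[C:7]#[C:3]C#N`, a chain of four carbons with a nitrogen at each end. Its central triple bond, C7-C3, is the one that reacts, and each of C7 and C3 bears one cyano group. The alkyne reads the same from both ends, so the two ways of lining it up on the diene lead to one and the same product.

Two bonds form: C8-C7 and C9-C3. Each joins an end of the diene to an alkyne carbon. Four bonds change order. C4-C5 rises to a double bond. C8-C4 drops to a single bond, and C5-C9 drops to a single bond. C7-C3 goes from a triple bond to a double bond.

New in the product `CCCC1=CCC(C#N)=C(C#N)C1` is a six-membered carbon ring with two double bonds, and the two former diene ends now stand in it as ring methylene groups.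

On geometries from B3LYP-D3(BJ)/def2-SVP throughout: electronic energies in the gas phase, with barriers from the separated molecules. At B3LYP-D3(BJ)/def2-SVP this step's barrier is 8.7 kcal/mol, at B3LYP-D3(BJ)/def2-TZVP 10.4 kcal/mol: a move by +1.7 kcal/mol. In its class, 78 steps computed alike, the same change comes to +2.5 kcal/mol in the median and to between +1.6 kcal/mol and +3.1 kcal/mol in eight of ten: this step lies inside that span. A next step of this class computed alike: its barrier at B3LYP-D3(BJ)/def2-SVP plus the class's median, give or take 0.9 kcal/mol, is what to expect at B3LYP-D3(BJ)/def2-TZVP: it held in eight of ten or more of these steps. For this step too the sum came within the allowance: 11.2 kcal/mol, 0.8 kcal/mol from its barrier at B3LYP-D3(BJ)/def2-TZVP.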